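Take nothing on trust and start with the drawing: `C/[CH:9]=[N+:4](/C)[O-:8].C1CC[C:2](=[S:7])CC1>>C[C@H:9]1[N:4](C)[O:8][C:2]2(CCCCC2)[S:7]1`. On the left, C9 carries a methyl group and one hydrogen and is double-bonded to N4. N4 carries a methyl group of its own and the positive formal charge, and O8, bonded to N4, carries the negative one. The partner is a ring of six carbons in which C2, flanked by two methylene groups, is double-bonded to S7. S7 carries nothing else.

The step drawn here, read from left to right, is a 1,3-dipolar cycloaddition of a nitrone to a thiocarbonyl group.

The drawing fixes what must change. It pairs the ends: C9 meets S7, and O8 meets C2. Two bonds form, C9-S7 and O8-C2. C9-N4 drops to a single bond, and S7-C2 drops to a single bond. The product as drawn holds a five-membered ring that shares one carbon with the six-membered ring. In that product C2 carries both O8 and S7 besides its two methylene neighbours, and C9 carries S7 and N4 besides its methyl group and hydrogen.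

Heights and distances lie beyond any drawing, and each needs the calculation. The terms of the count come now. What follows is electronic energy at B3LYP-D3(BJ)/def2-SVP in the gas phase wherever nothing else is named, with each barrier counted from the complex of the two partners. The bond orders are of Wiberg's kind, in the IAO basis and the charges are IAO charges.

Start with the pairs that have to close, C9 with S7 and O8 with C2. How far apart do they stand at a point on the path, and at what energy? At 50% of the stretch of the path in which the bonds change the electronic energy at B3LYP-D3(BJ)/def2-SVP in the gas phase is 5.0 kcal/mol above the complex of the two partners, with C9-S7 at 2.64 Å (bond order 0.24), O8-C2 at 2.03 Å (0.36).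

Where, then, does the transition state lie? The transition state lies at 54% of the stretch of the path in which the bonds change.

How high is that saddle point? The calculation finds a barrier of 5.0 kcal/mol in electronic energy above the complex of the two partners at B3LYP-D3(BJ)/def2-SVP in the gas phase. Beside it stands a barrier of 6.7 kcal/mol in electronic energy above the complex of the two partners at ωB97M-V/def2-TZVP//B3LYP-D3(BJ)/def2-SVP in the gas phase.

How far have the bond changes come at that saddle point? Judged by how far the bond changes have come at the transition state, 36% on average (under 40% early, over 60% late), the transition state is early; the per cent of the stretch says where it lies on the way, which is another measure. The path has a single stage.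

Back to C9-S7 and O8-C2: what lengths and bond orders do they show on the far side of the transition state? At 97% of the stretch of the path in which the bonds change the electronic energy at B3LYP-D3(BJ)/def2-SVP in the gas phase is 11.2 kcal/mol below the complex of the two partners, with C9-S7 at 2.02 Å (bond order 0.84), O8-C2 at 1.49 Å (0.88). At 97% of that stretch the path is not yet at its end: the energy there lies 4.5 kcal/mol above the minimum at the product end of the path. The step carries a reaction energy in electronic energy between the minima at the two ends of the path at B3LYP-D3(BJ)/def2-SVP in the gas phase that comes to -15.7 kcal/mol.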